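The forecaster could see the drawn structures, the bonds that change, the level and the medium, and no number of the calculation. Drawn with labels on the reacting atoms, the step runs `CC[C:9]1=[CH:8][CH2:3]S[CH2:4]1>>CC[c:9]1[cH:8][cH:3]s[cH:4]1.[H][H]`. The step drawn here, read from left to right, is a loss of dihydrogen from a five-membered ring (a 1,4-elimination across the ring).

What can be read from the drawing? The ring has five members. Its atoms are sulfur, C3, C8, C9 and C4. C3 and C4 both stand next to sulfur, C8 and C9 share the drawn double bond, and the ethyl group stands on C9. H3 sits on C3 and H4 sits on C4. H3-C3 and C4-H4 break, H3-H4 forms, and dihydrogen leaves the ring.

What should the barrier depend on, seen from there? The forecaster pictured one cyclic motion, with both carbon-hydrogen bonds stretching while H3 and H4 come together. It reasoned that two bonds must break in concert. The forecaster argued that the hydrogens must also reach bonding distance while the ring flattens. The sulfur next to both reacting carbons should weaken those bonds somewhat, and it should ease the climb a little. The forecaster concluded with a figure for the barrier.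

What should the transition state look like? The forecaster expected both carbon-hydrogen bonds to be stretched by comparable amounts, with the two hydrogens already close. It judged that the ethyl group on C9 should stretch C4-H4 marginally beyond H3-C3. The forecaster expected a balanced arrangement and called it central.

What does the change cost? Energies are given in electronic energy at PBE0-D3(BJ)/def2-TZVP//B3LYP-D3(BJ)/def2-SVP in the gas phase, unless something else is named, and a barrier is counted from the reactant at its lowest located minimum. The balance of the step is a 17.3 kcal/mol reaction energy in electronic energy between the separate, relaxed molecules of the two sides at PBE0-D3(BJ)/def2-TZVP//B3LYP-D3(BJ)/def2-SVP in the gas phase. On the way stands the transition state, with a barrier in electronic energy above the reactant at its lowest located minimum at PBE0-D3(BJ)/def2-TZVP//B3LYP-D3(BJ)/def2-SVP in the gas phase that comes to 60.2 kcal/mol. The blind forecast of 43.0 kcal/mol for the barrier in electronic energy above the reactant at its lowest located minimum at PBE0-D3(BJ)/def2-TZVP//B3LYP-D3(BJ)/def2-SVP in the gas phase was 17.2 kcal/mol too low.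

How far do the two carbon-hydrogen bonds stretch? On the C3 side, the optimised path runs from H3-C3 at 1.10 Å at the reactant end of the path to H3-C3 at 1.54 Å at the transition state. The forecast of 1.49 Å for H3-C3 was 0.05 Å too short, which counts as a hit. On the C4 side, the computed structures give C4-H4 at 1.10 Å at the reactant end of the path and then C4-H4 at 1.54 Å at the transition state. The forecast of 1.52 Å for C4-H4 was 0.02 Å too short, which counts as a hit. The contact between H3 and H4 comes to H3-H4 at 1.03 Å, and the dihydrogen that leaves has H3-H4 at 0.76 Å at the product end of the path.

What has happened to the bonding at that point? By bond order is meant the Wiberg bond order in the IAO basis, by charge the IAO charge, at B3LYP-D3(BJ)/def2-SVP. For the three drawn changes the calculation finds an H3-C3 bond order of 0.45 at the transition state, a C4-H4 bond order of 0.45 and an H3-H4 bond order of 0.45. Around the ring the same structure carries a C3-C8 bond order of 1.28, a C9-C4 bond order of 1.25 and a C8-C9 bond order of 1.58.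

Does charge move as the hydrogens come off? On H3 the path shows a charge of 0.14 e on H3 at the reactant end of the path, and then a charge of 0.00 e on H3 at the transition state. H4 has a charge of 0.14 e on H4 at the reactant end of the path, and then a charge of 0.01 e on H4 at the transition state. C3 has a charge of -0.31 e on C3 at the reactant end of the path, and then a charge of -0.27 e on C3 at the transition state. C4 has a charge of -0.32 e on C4 at the reactant end of the path, and then a charge of -0.28 e on C4 at the transition state.

What kind of path is this? Along the path the bonds change in one stage, and along the path C4-H4 and H3-C3 change together. Along the path C4-H4 and H3-H4 change together.

How far along is each bond, and what look does the transition state have? H3-C3 stands at 52% of its change in bond order at the transition state, and C4-H4 stands at 52% of its change in bond order. H3-H4 stands at 45% of its change in bond order. The three forming and breaking bonds have made 50% of their change in bond order on average, with a synchronicity of 0.95 at the transition state. The blind forecast that the transition state would be central holds: this is a central transition state.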